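`N[C:6](N/[C:7](O)=[CH:4]/O)=[O:3]`

At the saddle point the reacting atoms C6, C7, C4 and O3 form a ring of four atoms, and every bond that changes lies in it. The starting structure `N[C:6](N/[C:7](O)=[CH:4]/O)=[O:3]` is an open chain. C6 is a carbonyl carbon with a double bond to O3; it carries an amino group and a second nitrogen, and that nitrogen links it to C7. C7 bears a hydroxyl group and is joined by a double bond to C4, which bears a hydroxyl group of its own. In the product `N[C:6]12N[C:7]1(O)[CH:4](O)[O:3]2` the chain has closed upon itself. C6-C7 forms, and with the bridging nitrogen it completes a ring of three atoms. C4-O3 forms, and this closes a ring of four atoms that shares one edge with the other ring. C7-C4 drops to a single bond, and C6-O3 drops to a single bond, so both carbons of the former alkene and the former carbonyl carbon end with four single bonds each. The whole change is `N[C:6](N/[C:7](O)=[CH:4]/O)=[O:3]>>N[C:6]12N[C:7]1(O)[CH:4](O)[O:3]2`.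

How high is the barrier of such a closure, what does the bicyclic product cost against the open chain, and how does each number depend on the level that is asked? One convention is needed here: unless something else is named, an energy here is an electronic energy at B3LYP-D3(BJ)/def2-SVP in the gas phase, and a barrier is counted from the minimum at the reactant end of the path. The saddle point and both minima were optimised at B3LYP-D3(BJ)/def2-SVP, and every other level is a single point on those structures. For the geometry's own level the calculation finds a barrier of 82.7 kcal/mol in electronic energy above the minimum at the reactant end of the path at B3LYP-D3(BJ)/def2-SVP in the gas phase. The product end of the path stands at a reaction energy of 57.7 kcal/mol in electronic energy between the minima at the two ends of the path at B3LYP-D3(BJ)/def2-SVP in the gas phase.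

The nearest level by name leaves out the dispersion term, and there the climb comes out as a barrier of 83.6 kcal/mol in electronic energy above the minimum at the reactant end of the path at B3LYP/def2-SVP//B3LYP-D3(BJ)/def2-SVP in the gas phase. As for that term itself, at B3LYP-D3(BJ)/def2-SVP, in electronic energy, the D3(BJ) dispersion term moves the barrier, counted from the minimum at the reactant end of the path, by 0.8 kcal/mol, which counts as about the same. The same level has a reaction energy of 57.8 kcal/mol in electronic energy between the minima at the two ends of the path at B3LYP/def2-SVP//B3LYP-D3(BJ)/def2-SVP in the gas phase.

Next in line is M06-2X/def2-TZVP, whose single points yield a barrier of 81.2 kcal/mol in electronic energy above the minimum at the reactant end of the path at M06-2X/def2-TZVP//B3LYP-D3(BJ)/def2-SVP in the gas phase. Against the geometry's own level, in electronic energy in the gas phase, the change from B3LYP-D3(BJ)/def2-SVP to M06-2X/def2-TZVP//B3LYP-D3(BJ)/def2-SVP lowers the barrier, counted from the minimum at the reactant end of the path, by 1.5 kcal/mol. For the two ends of the path the result is a reaction energy of 50.6 kcal/mol in electronic energy between the minima at the two ends of the path at M06-2X/def2-TZVP//B3LYP-D3(BJ)/def2-SVP in the gas phase.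

The remaining level is ωB97M-V/def2-TZVP, with a barrier of 79.3 kcal/mol in electronic energy above the minimum at the reactant end of the path at ωB97M-V/def2-TZVP//B3LYP-D3(BJ)/def2-SVP in the gas phase. Its value for the product is a reaction energy of 50.2 kcal/mol in electronic energy between the minima at the two ends of the path at ωB97M-V/def2-TZVP//B3LYP-D3(BJ)/def2-SVP in the gas phase. As for the barrier's shift, in electronic energy in the gas phase, the change from B3LYP-D3(BJ)/def2-SVP to ωB97M-V/def2-TZVP//B3LYP-D3(BJ)/def2-SVP lowers the barrier, counted from the minimum at the reactant end of the path, by 3.4 kcal/mol.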